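`CC(=O)[C:8](C)=[N+:1]=[N-:4].Cl[C:2]#[CH:3]`

The reacting carbon of the diazo partner, C8 in `CC(=O)[C:8](C)=[N+:1]=[N-:4]`, carries a methyl group and an acetyl group, and it is bonded to N1, which is bonded to the terminal nitrogen N4. The other partner, `Cl[C:2]#[CH:3]`, has chlorine on C2 and hydrogen on C3, with a triple bond between these two carbons. The product side is `CC(=O)[C@:8]1(C)[N:1]=[N:4][CH:3]=[C:2]1Cl`. The step drawn here, read from left to right, is a 1,3-dipolar cycloaddition of a diazo compound to an alkyne. On the reactant side stand two separate molecules, a diazo ketone and chloroacetylene; on the product side stands one molecule, a five-membered ring of C8, N1, N4, C3 and C2. Two new bonds appear in that ring: C8-C2, which joins the diazo carbon to the alkyne carbon bearing chlorine, and N4-C3, which joins the terminal nitrogen to the alkyne carbon bearing hydrogen. Gone are the double bond of C8-N1, which drops to a single bond, and the triple bond of C2-C3, which drops to a double bond. The plus charge on N1 and the minus charge on N4 are absent from the product. C8 bears four different substituents on the product side, and the drawing gives it a defined configuration. The comparison is of electronic energies in the gas phase; one set of geometries, optimised at B3LYP-D3(BJ)/def2-SVP, serves both levels; by reaction energy is meant the difference between the separate, relaxed molecules of the two sides. The reaction energy of this step is -43.6 kcal/mol at B3LYP/def2-SVP, -51.5 kcal/mol at B3LYP-D3(BJ)/def2-SVP: a shift of -7.9 kcal/mol. In this class, with 479 steps counted, the shift has a median of -7.3 kcal/mol, eight of ten from -9.5 kcal/mol to -5.5 kcal/mol; among those counted, this step lies inside that span. With a further step of this class in hand, take 7.3 kcal/mol off the value at B3LYP/def2-SVP, and the result estimates that step's reaction energy at B3LYP-D3(BJ)/def2-SVP, with a margin of 2.2 kcal/mol (how far that span reaches from its median); the margin tells how well the one level can stand in for the other in this class, not how accurate either is. For this step the rule yields -43.6 kcal/mol less 7.3 kcal/mol, that is -50.9 kcal/mol, where B3LYP-D3(BJ)/def2-SVP gives -51.5 kcal/mol, 0.6 kcal/mol away, inside the margin.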